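How do I read this step from its structures, and what does the calculation give for its barrier?

Start with the groups on the reacting atoms, which the drawing shows: `CC(=O)[C:2]#[N+:4][O-:8].CCO[C:1]#[CH:9]>>CCO[c:1]1[c:2](C(C)=O)[n:4][o:8][cH:9]1`. The step drawn here, read from left to right, is a 1,3-dipolar cycloaddition of a nitrile oxide to an alkyne.

Take the nitrile oxide `CC(=O)[C:2]#[N+:4][O-:8]` to begin with. An acetyl group sits on C2, which is triply bonded to N4. N4 bears the positive formal charge and is singly bonded to O8, which bears the negative one. The alkyne `[CH:9]#[C:1]OCC` is terminal: C1 carries an ethoxy group through its oxygen, and C9 carries one hydrogen. Two bonds form. C2-C1 is a new bond between the carbon with the acetyl group and the carbon with the ethoxy group. O8-C9 is a new bond between the oxide oxygen and the carbon with the hydrogen. C2-N4 drops to a double bond, and C1-C9 drops to a double bond. The product `CCO[c:1]1[cH:9][o:8][n:4][c:2]1C(C)=O` is an isoxazole, a five-membered ring of C1, C2, N4, O8 and C9, and it has no formal charges on N4 or O8.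

The barriers told here are electronic energies, all at B3LYP-D3(BJ)/def2-SVP; no structure was relaxed in a solvent model: each such model acts on the gas-phase geometries as they are; as its zero a barrier has the separated molecules. In the gas phase this step's barrier is 10.5 kcal/mol; in a conductor-like polarizable continuum model of toluene it is 12.0 kcal/mol, a shift of +1.5 kcal/mol with the change of medium. Among the steps counted for the class, 285 in all, the same change of medium shifts the barrier by +1.1 kcal/mol in the median, and by +0.6 kcal/mol to +1.6 kcal/mol in eight of ten; this step, itself counted, lies within that span. With a further step of the class in view, the class's rule gives that step's barrier in the conductor-like model of toluene as the one in the gas phase plus 1.1 kcal/mol, in most cases within 0.5 kcal/mol, the span's greatest distance from the median; the margin is on the shift alone, not on how true the continuum model is. For the step at hand, 10.5 kcal/mol plus 1.1 kcal/mol gives 11.6 kcal/mol; the calculation in the conductor-like model of toluene gives 12.0 kcal/mol, a distance of 0.4 kcal/mol, inside the margin; the barrier in the gas phase, left as it is, lies 1.5 kcal/mol from the value computed in the conductor-like model of toluene.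

How often such an estimate holds was counted on some computed cases of the class; for further cases it may hold less often.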